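Both members share one skeleton, and the hydroxy member is `C[CH:5](O)[N:8]=[CH2:6]`. C5 is a saturated carbon that carries a methyl group and the hydrogen H5, and it is singly bonded to N8. N8 is doubly bonded to C6, a terminal carbon that bears H6. What varies is the remaining group on C5: a hydroxy group in `C=NC(C)O`, a hydrogen in `C=NCC`. The change sits directly on an atom that gives up a bond.

Which bonds must change can be read from `C[CH:5](O)[N:8]=[CH2:6]>>C[C:5](O)=[N+:8]=[CH-:6].[H][H]`. C5-H5 breaks, C6-H6 breaks, and H6-H5 forms. The two hydrogens leave as a hydrogen molecule. The skeleton that stays has C5 doubly bonded to a positively charged N8, and C6 carries the negative charge.

What would the oxygen on C5 do to the climb? The forecaster reasoned that a lone pair on this oxygen could push electron density into the developing double bond between C5 and N8. It reasoned that the transition state would already share this character of the product. The forecaster argued that the oxygen should also weaken the bond from C5 to H5, whichever way that hydrogen departs. The hydrogen member would have no such donor, and the forecaster expected it to carry the whole cost of the charged nitrogen. The hydroxy member was expected to have the lower barrier by a clear margin.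

A word on the energies: unless something else is named, an energy here is an electronic energy at ωB97M-V/def2-TZVP on geometries from B3LYP-D3(BJ)/def2-SVP in the gas phase, and a barrier is counted from the minimum at the reactant end of the path. On the question of which member, the blind forecast that the hydroxy member would have the lower barrier holds: the barrier in electronic energy above the minimum at the reactant end of the path at ωB97M-V/def2-TZVP//B3LYP-D3(BJ)/def2-SVP in the gas phase for the hydroxy member, 73.4 kcal/mol, is lower than that for the hydrogen member, 78.2 kcal/mol. The blind forecast of 5.0 kcal/mol for the gap by which the hydroxy member would lie below the other, both barriers taken in electronic energy above the minimum at the reactant end of the path at ωB97M-V/def2-TZVP//B3LYP-D3(BJ)/def2-SVP in the gas phase, came out 0.2 kcal/mol too large, which counts as a hit. Taken from one member to the other, the barrier in electronic energy above the minimum at the reactant end of the path at ωB97M-V/def2-TZVP//B3LYP-D3(BJ)/def2-SVP in the gas phase of the hydroxy member lies 4.8 kcal/mol below that of the hydrogen member.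

How far have the bonds come at each saddle point? Here bond orders are Wiberg bond orders in the IAO basis, at B3LYP-D3(BJ)/def2-SVP. In the calculation the transition state is late in both members. The bond at the substituted carbon is C5-H5, and at the transition state of the hydrogen member, C5-H5 and C6-H6 are about equally far along. Next comes the pair that shares H6: C6-H6 and H6-H5 are about equally far along at the transition state of the hydrogen member, and at the transition state of the hydroxy member, C6-H6 and H6-H5 are about equally far along. Set side by side, the two members are about the same in the mean share of their change in bond order that the three forming and breaking bonds have made, the share of its change in bond order that H6-H5 has made, the share of its change in bond order that C6-H6 has made, the share of its change in bond order that C5-H5 has made and the synchronicity, all at the transition state.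

Where does the step end? At the product side the reaction energy in electronic energy between the minima at the two ends of the path at ωB97M-V/def2-TZVP//B3LYP-D3(BJ)/def2-SVP in the gas phase for the hydrogen member, 61.1 kcal/mol, is higher than that for the hydroxy member, 59.3 kcal/mol.

What remains is the climb at the level of the geometries. The hydroxy member has a barrier of 65.6 kcal/mol in electronic energy above the minimum at the reactant end of the path at B3LYP-D3(BJ)/def2-SVP in the gas phase for the hydroxy member. The hydrogen member has a barrier of 71.3 kcal/mol in electronic energy above the minimum at the reactant end of the path at B3LYP-D3(BJ)/def2-SVP in the gas phase for the hydrogen member.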